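`C[N+:4](=[CH2:3])[N-:8]C(=O)C(F)(F)F.CNC(=O)[CH:5]=[CH2:7]`

This case begins at the reactant end of the path, with C3 and C5 unbonded and N8 and C7 unbonded. Two molecules stand there. One of them, `C[N+:4](=[CH2:3])[N-:8]C(=O)C(F)(F)F`, carries a formal positive charge on N4 and a formal negative charge on N8. N4 is double-bonded to the methylene carbon C3 and also bears a methyl group, while N8 bears the trifluoroacetyl group. The other, `CNC(=O)[CH:5]=[CH2:7]`, is an alkene with the double bond C5-C7; C5 bears the methylcarbamoyl group and C7 is a methylene end. The change as drawn runs `C[N+:4](=[CH2:3])[N-:8]C(=O)C(F)(F)F.CNC(=O)[CH:5]=[CH2:7]>>CNC(=O)[C@H:5]1[CH2:3][N:4](C)[N:8](C(=O)C(F)(F)F)[CH2:7]1`.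

The step drawn here, read from left to right, is a 1,3-dipolar cycloaddition of an azomethine imine to an alkene.

C3 and N8 are the two ends of the three-atom chain C3, N4, N8, and C5 and C7 are the two carbons of the double bond. Each new bond joins one end of that chain to one carbon of the alkene: C3 goes to C5 and N8 goes to C7. N4 stands in the middle and takes no new bond. Read from the drawing, two bonds form, C3-C5 and N8-C7. C3-N4 drops to a single bond, and C5-C7 drops to a single bond. The formal charges on N4 and N8 are gone on the right-hand side. The product, `CNC(=O)[C@H:5]1[CH2:3][N:4](C)[N:8](C(=O)C(F)(F)F)[CH2:7]1`, holds a five-membered ring. Its ring runs from C5 through C3, N4, N8 and C7 back to C5. The methyl group stays on N4, the trifluoroacetyl group on N8 and the methylcarbamoyl group on C5.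

Two conventions govern what comes next. The setting, unless another is named: electronic energy, B3LYP-D3(BJ)/def2-SVP, the gas phase, with a barrier measured from the complex of the two partners. Bond orders are Wiberg bond orders in the IAO basis.

Along the path, the pairs of atoms to watch are C3 with C5 and N8 with C7. At 23% of the stretch of the path in which the bonds change, the electronic energy at B3LYP-D3(BJ)/def2-SVP in the gas phase is 7.6 kcal/mol above the complex of the two partners, with C3-C5 at 2.62 Å (bond order 0.11), N8-C7 at 2.44 Å (0.12).

Where does the transition state lie? The transition state comes at 48% of the stretch of the path in which the bonds change. Its shape in the calculation is exo, with the carbonyl of the methylcarbamoyl group s-trans to the double bond C5-C7.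

How high is the barrier to reach it? The calculation arrives at an 11.0 kcal/mol barrier at B3LYP-D3(BJ)/def2-SVP in the gas phase, in electronic energy, above the complex of the two partners. Its companion value is a 13.3 kcal/mol barrier at ωB97M-V/def2-TZVP//B3LYP-D3(BJ)/def2-SVP in the gas phase, in electronic energy, above the complex of the two partners.

How far have the two forming bonds come at that saddle point? Early or late is judged here by the bond orders: on average the two forming bonds have come 33% of their way at the transition state (early under 40%, late over 60%), which makes it early; the place on the way, in per cent of the stretch, is a second measure. Along the path the bonds change in one stage.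

Then the view returns to the same pairs, C3 with C5 and N8 with C7. At 76% of the stretch of the path in which the bonds change, the electronic energy at B3LYP-D3(BJ)/def2-SVP in the gas phase is 0.9 kcal/mol below the complex of the two partners, with C3-C5 at 1.85 Å (bond order 0.76), N8-C7 at 1.90 Å (0.67). At 76% of that stretch the path is not yet at its end: the energy there lies 30.8 kcal/mol above the minimum at the product end of the path. The step as a whole has a -31.7 kcal/mol reaction energy at B3LYP-D3(BJ)/def2-SVP in the gas phase, in electronic energy, between the minima at the two ends of the path.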